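I read the drawing: `N#Cc1cccc(-[c:5]2[n:7][n:8][cH:1][n:2][n:3]2)c1.CO[C:6]#[CH:4]>>CO[C:6]1=[CH:4][C@:5]2(c3cccc(C#N)c3)[N:7]=[N:8][C@H:1]1[N:2]=[N:3]2`. C5 carries the cyanophenyl group. C1 carries only hydrogen. On the alkyne, C6 carries the methoxy group and C4 carries hydrogen. The six-membered ring links C5 to C1 through N7 and N8 on one side and through N3 and N2 on the other. Two bonds form: C5-C4 and C1-C6. N3-N2 and N7-N8 rise to double bonds, and C4-C6 drops from a triple to a double bond. All four ring nitrogens stay in the product, so nothing leaves in this step.

As drawn, from left to right, this step is a Diels-Alder reaction of an azine with an alkyne.

Now I ask how hard the step should be. The forecaster reasoned that the ring should act as the electron-poor partner. It reasoned that the methoxy group should make the alkyne the electron-rich one. It thought the cyanophenyl group would lower the empty orbital of the ring. The forecaster expected this electronic match to keep the barrier low. The forecaster reasoned that two strong carbon-carbon bonds would replace one pi bond of the alkyne and the weak ring stabilisation. The forecaster judged that the bridged product with its two azo units would limit the energy released. It expected a clearly downhill step.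

I need a convention before any number. Here the level is ωB97M-V/def2-TZVP//B3LYP-D3(BJ)/def2-SVP in the gas phase, energies are told in electronic energy and a barrier is measured from the separated molecules, save where something else is named. I commit to this as my starting value: the calculation has a 15.6 kcal/mol barrier at ωB97M-V/def2-TZVP//B3LYP-D3(BJ)/def2-SVP in the gas phase, in electronic energy, above the separated molecules. The blind forecast of 16.0 kcal/mol for the barrier in electronic energy above the separated molecules at ωB97M-V/def2-TZVP//B3LYP-D3(BJ)/def2-SVP in the gas phase proved 0.4 kcal/mol too high, which counts as a hit.

Now I go through the kinds of energy, one at a time. Zero-point energy is next, and here I find a 16.3 kcal/mol barrier at ωB97M-V/def2-TZVP//B3LYP-D3(BJ)/def2-SVP in the gas phase, in electronic energy with zero-point energy, above the separated molecules. At B3LYP-D3(BJ)/def2-SVP in the gas phase, electronic energy with zero-point energy in place of electronic energy moves the barrier, counted from the separated molecules, by 0.7 kcal/mol: the two values count as about the same.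

The enthalpy of activation is the heat content of the saddle point minus that of the separated molecules, with zero-point and thermal motion counted in. For this step I get a 15.7 kcal/mol barrier at ωB97M-V/def2-TZVP//B3LYP-D3(BJ)/def2-SVP in the gas phase, in enthalpy, above the separated molecules. At B3LYP-D3(BJ)/def2-SVP in the gas phase, enthalpy in place of electronic energy moves the barrier, counted from the separated molecules, by 0.1 kcal/mol: the two values count as about the same.

Free energy is my next stop, and the calculation places it at a 29.1 kcal/mol barrier at ωB97M-V/def2-TZVP//B3LYP-D3(BJ)/def2-SVP in the gas phase, in free energy (harmonic, 1 atm), above the separated molecules. At B3LYP-D3(BJ)/def2-SVP in the gas phase, free energy (harmonic, 1 atm) in place of electronic energy raises the barrier, counted from the separated molecules, by 13.5 kcal/mol. I turn to the low modes and note a 29.8 kcal/mol barrier at ωB97M-V/def2-TZVP//B3LYP-D3(BJ)/def2-SVP in the gas phase, in free energy (low modes after Grimme, 1 atm), above the separated molecules. At B3LYP-D3(BJ)/def2-SVP in the gas phase, free energy (low modes after Grimme, 1 atm) in place of electronic energy raises the barrier, counted from the separated molecules, by 14.2 kcal/mol.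

The standard state comes last. The harmonic treatment leaves a 27.2 kcal/mol barrier at ωB97M-V/def2-TZVP//B3LYP-D3(BJ)/def2-SVP in the gas phase, in free energy (harmonic, 1 M), above the separated molecules. The Grimme treatment leaves a 27.9 kcal/mol barrier at ωB97M-V/def2-TZVP//B3LYP-D3(BJ)/def2-SVP in the gas phase, in free energy (low modes after Grimme, 1 M), above the separated molecules.

Where does the step lead? The path ends with a -40.8 kcal/mol reaction energy at ωB97M-V/def2-TZVP//B3LYP-D3(BJ)/def2-SVP in the gas phase, in electronic energy, between the minima at the two ends of the path. I also have a -36.4 kcal/mol reaction energy at B3LYP-D3(BJ)/def2-SVP in the gas phase, in electronic energy, between the minima at the two ends of the path. The step shows a -46.9 kcal/mol reaction energy at ωB97M-V/def2-TZVP//B3LYP-D3(BJ)/def2-SVP in the gas phase, in electronic energy, between the separate, relaxed molecules of the two sides. The blind forecast of -31.0 kcal/mol for the reaction energy in electronic energy between the separate, relaxed molecules of the two sides at ωB97M-V/def2-TZVP//B3LYP-D3(BJ)/def2-SVP in the gas phase proved 15.9 kcal/mol too high.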